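Question: for the rearrangement `C=[C:6]=[C:7]=[N:9][C:1](=C)[CH2:5]N>>C=[C:6]([C-:7]=[N+:9]=[C:1]=C)[CH2:5]N`, how high is the barrier, how long are the two changing carbon-carbon bonds at the saddle point, and where does the transition state stand between reactant and product?

The forecaster pictured the step as a carbon migration within one molecule. It reasoned that the aminomethyl carbon would bridge the two ends of a five-membered ring at the transition state. The forecaster thought that the amino group on the migrating carbon could give only weak electronic help. It reasoned that the methylene group on the carbon being left would give no help at all. On the barrier, the forecaster concluded that an uncatalysed carbon shift with so little assistance should cost a great deal of energy. The forecaster judged the charge-separated product to be a less comfortable arrangement than the neutral reactant, so it expected an uphill step. The forecaster inferred that the transition state would be late. The breaking bond should then be stretched at the transition state, and the forming bond was expected to be the shorter of the two.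

What the drawn structures show is this. The reactant is `C=[C:6]=[C:7]=[N:9][C:1](=C)[CH2:5]N`, a neutral chain in which C5 carries the amino group and is bonded to C1. The product is `C=[C:6]([C-:7]=[N+:9]=[C:1]=C)[CH2:5]N`, where C5 is bonded to C6. C5-C6 forms and C5-C1 breaks. The product is drawn with a negative formal charge on C7 and a positive one on N9. The reacting atoms C5, C1, N9, C7 and C6 make up a ring of five atoms at the transition state.

The RGD1 data set gives the saddle point and the energies: electronic energies at B3LYP-D3/TZVP in the gas phase, each side as the set optimised it. Ours, on the set's geometries, are the bond orders (Wiberg, IAO basis) and the IAO charges, at B3LYP-D3(BJ)/def2-SVP. The set assigned the saddle point to this reaction with a trained classifier, and it reports no path followed from it at a DFT level.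

Geometry comes next in the answer. The calculation gives 2.18 Å for C5-C6 and 2.31 Å for C5-C1 at the transition state. The bond orders that go with these distances are C5-C6 with a bond order of 0.43 and C5-C1 with a bond order of 0.38. On how far each has come: C5-C6 has made 44% of its change in bond order, and C5-C1 has made 62% of its change in bond order. For the pair as a whole, on average the two forming and breaking bonds stand at 53% of their change in bond order. Two further bonds of the ring respond as well: the calculation finds C7-C6 with a bond order of 1.44 and C1-N9 with a bond order of 1.36. The charges on the three carbon atoms of the shift come next. The calculation gives C5 with a charge of -0.19 e, beside C6 with a charge of -0.04 e and C1 with a charge of 0.03 e.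

Now the energies. The calculation gives a barrier above the reactant that comes to 85.1 kcal/mol. Between the two sides it gives a reaction energy of 22.0 kcal/mol. For the way back it gives a reverse barrier above the product that comes to 63.2 kcal/mol.

The verdicts are taken item by item. On the height of the barrier: the blind forecast of 48.0 kcal/mol for the barrier lies 37.1 kcal/mol under the calculated value. On the position of the saddle point: the blind forecast that the transition state would be late does not hold: this is a central transition state. On the forming bond: the blind forecast of 1.95 Å for C5-C6 at the transition state is 0.23 Å shorter than the calculated value. On the breaking bond: the forecast of 2.20 Å for C5-C1 is 0.11 Å shorter than the calculated value and counts as a hit.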